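How does the ring nitrogen of this methoxy-substituted pyridine take the butyl group off the bromide, and what does the path look like?

Start with what the drawing shows: `COc1cccc[n:3]1.CCC[CH2:4][Br:8]>>CCC[CH2:4][n+:3]1ccccc1OC.[Br-:8]`. On the left, N3 is the ring nitrogen and carries no group of its own, while the ring carbon next to it bears the methoxy group. C4 is the methylene end of an unbranched butyl chain, and Br8 sits on it. On the right, N3 carries that chain and a positive charge, and Br8 stands apart as bromide. So N3-C4 forms and C4-Br8 breaks.

As drawn, from left to right, this step is a Menshutkin-type alkylation of an azine at nitrogen by an alkyl halide.

What would one expect from these structures alone? The forecaster reasoned, probably mistakenly, that the methoxy group would give and take back about equally, leaving a nitrogen of ordinary pyridine strength; in this position the group's inductive pull makes the nitrogen less basic in solution than that of pyridine. It expected the neighbouring methoxy group to push the barrier a little above that of a pyridine without one. The forecaster pictured a single backside displacement in which the carbon would invert as the two bonds traded places. Neither bond should change clearly before the other. The transition state should sit near the middle of the path. The path should run in one smooth stage, with no intermediate and no hidden stage.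

Now we follow the path from the reactant end. Energies are given in electronic energy at B3LYP-D3(BJ)/ma-def2-SVP (with p functions on hydrogen) in a conductor-like polarizable continuum model of acetonitrile, unless something else is named, and a barrier is counted from the complex of the two partners; the geometries were optimised in that medium too. Bond orders are Wiberg bond orders in the IAO basis and charges are IAO charges.

Take N3, C4 and Br8: at 26% of the stretch of the path in which the bonds change the electronic energy at B3LYP-D3(BJ)/ma-def2-SVP (with p functions on hydrogen) in a conductor-like polarizable continuum model of acetonitrile is 14.6 kcal/mol above the complex of the two partners, with N3-C4 at 2.43 Å (bond order 0.13), C4-Br8 at 2.34 Å (0.68).

Where does the transition state lie? The transition state lies at 43% of the stretch of the path in which the bonds change. The blind forecast that the transition state would be central does not hold: judged by how far the bond changes have come, the transition state is early.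

How high is the transition state? The calculation gives a barrier in electronic energy above the complex of the two partners at B3LYP-D3(BJ)/ma-def2-SVP (with p functions on hydrogen) in a conductor-like polarizable continuum model of acetonitrile that comes to 16.6 kcal/mol. Beside it stands a barrier in electronic energy above the complex of the two partners at ωB97M-V/def2-TZVP//B3LYP-D3(BJ)/ma-def2-SVP (with p functions on hydrogen) in a conductor-like polarizable continuum model of acetonitrile that comes to 21.1 kcal/mol. The blind forecast of 24.0 kcal/mol for the barrier in electronic energy above the complex of the two partners at B3LYP-D3(BJ)/ma-def2-SVP (with p functions on hydrogen) in a conductor-like polarizable continuum model of acetonitrile was 7.4 kcal/mol too high.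

And do the two bonds change together or one after the other? The blind forecast that the two bonds would change together along the path does not hold: along the path C4-Br8 changes before N3-C4. In numbers, C4-Br8 reaches half of its change at 43% of the stretch of the path in which the bonds change, and N3-C4 reaches half of its change at 60% of that stretch.

In how many stages does the path run? The blind forecast that the path would run in one stage holds: along the path the bonds change in one stage.

Now N3-C4 and C4-Br8 once more: at 97% of the stretch of the path in which the bonds change the electronic energy at B3LYP-D3(BJ)/ma-def2-SVP (with p functions on hydrogen) in a conductor-like polarizable continuum model of acetonitrile is 6.3 kcal/mol below the complex of the two partners, with N3-C4 at 1.65 Å (bond order 0.84), C4-Br8 at 3.04 Å (0.04).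

At 97% of that stretch the path is not yet at its end: the energy there lies 13.6 kcal/mol above the minimum at the product end of the path. The step as a whole has a reaction energy of -19.9 kcal/mol in electronic energy between the minima at the two ends of the path at B3LYP-D3(BJ)/ma-def2-SVP (with p functions on hydrogen) in a conductor-like polarizable continuum model of acetonitrile.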